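Start with the groups in `C[N+:8](=[CH2:9])[N-:3]C(=O)C(F)(F)F.C[C:7]#[C:2]C(F)(F)F>>C[N:8]1[CH2:9][C:7](C)=[C:2](C(F)(F)F)[N:3]1C(=O)C(F)(F)F`. C9 is a methylene end, joined by a double bond to N8, and N8 carries a methyl group and the formal positive charge. N3, bonded to N8, holds the formal negative charge and a trifluoroacetyl group. On the alkyne, C7 bears a methyl group and C2 a trifluoromethyl group.

As drawn, from left to right, this step is a 1,3-dipolar cycloaddition of an azomethine imine to an alkyne.

Which bonds must change? C9-C7 forms and N3-C2 forms, closing a ring of five atoms: N3, N8, C9, C7 and C2. C9-N8 drops to a single bond, and C7-C2, a triple bond in the alkyne, stands as a double bond in the ring.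

How high is the saddle point on the way to that ring, and how far does the number differ from level to level? The saddle point and the minima on both sides were optimised at B3LYP-D3(BJ)/def2-SVP in the gas phase, and every other level here is a single point on those geometries. The setting, unless another is named: electronic energy, B3LYP-D3(BJ)/def2-SVP, the gas phase, with a barrier measured from the separated molecules.

What does each change of level do to the barrier? Begin with the level that differs from the reference in its basis set alone: with B3LYP-D3(BJ)/def2-SVP as the reference, B3LYP-D3(BJ)/def2-TZVP//B3LYP-D3(BJ)/def2-SVP gives a barrier, counted from the separated molecules, that is 5.6 kcal/mol higher, in electronic energy in the gas phase. The next level keeps the basis set of the reference: with B3LYP-D3(BJ)/def2-SVP as the reference, ωB97X-D/def2-SVP//B3LYP-D3(BJ)/def2-SVP gives a barrier, counted from the separated molecules, that is 3.4 kcal/mol higher, in electronic energy in the gas phase. Now the same functional with another basis set: with B3LYP-D3(BJ)/def2-SVP as the reference, ωB97X-D/6-311+G(d,p)//B3LYP-D3(BJ)/def2-SVP gives a barrier, counted from the separated molecules, that is 6.4 kcal/mol higher, in electronic energy in the gas phase. One further level remains: with B3LYP-D3(BJ)/def2-SVP as the reference, ωB97M-V/def2-TZVP//B3LYP-D3(BJ)/def2-SVP gives a barrier, counted from the separated molecules, that is 6.2 kcal/mol higher, in electronic energy in the gas phase.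

What, then, are the barriers themselves? The reference stands at a barrier of 10.9 kcal/mol above the separated molecules, in electronic energy at B3LYP-D3(BJ)/def2-SVP in the gas phase. The level of the opening shift has a barrier of 16.5 kcal/mol above the separated molecules, in electronic energy at B3LYP-D3(BJ)/def2-TZVP//B3LYP-D3(BJ)/def2-SVP in the gas phase. Next in the same order comes a barrier of 14.3 kcal/mol above the separated molecules, in electronic energy at ωB97X-D/def2-SVP//B3LYP-D3(BJ)/def2-SVP in the gas phase. Its partner with the other basis set gives a barrier of 17.3 kcal/mol above the separated molecules, in electronic energy at ωB97X-D/6-311+G(d,p)//B3LYP-D3(BJ)/def2-SVP in the gas phase. The remaining level gives a barrier of 17.1 kcal/mol above the separated molecules, in electronic energy at ωB97M-V/def2-TZVP//B3LYP-D3(BJ)/def2-SVP in the gas phase.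

What do the same levels say of the ring as a product? For the reference, the calculation arrives at a reaction energy that comes to -58.7 kcal/mol between the separate, relaxed molecules of the two sides, in electronic energy at B3LYP-D3(BJ)/def2-SVP in the gas phase. The next level has a reaction energy that comes to -48.1 kcal/mol between the separate, relaxed molecules of the two sides, in electronic energy at B3LYP-D3(BJ)/def2-TZVP//B3LYP-D3(BJ)/def2-SVP in the gas phase. Then comes a reaction energy that comes to -65.1 kcal/mol between the separate, relaxed molecules of the two sides, in electronic energy at ωB97X-D/def2-SVP//B3LYP-D3(BJ)/def2-SVP in the gas phase. Its partner gives a reaction energy that comes to -57.2 kcal/mol between the separate, relaxed molecules of the two sides, in electronic energy at ωB97X-D/6-311+G(d,p)//B3LYP-D3(BJ)/def2-SVP in the gas phase. The remaining level gives a reaction energy that comes to -57.3 kcal/mol between the separate, relaxed molecules of the two sides, in electronic energy at ωB97M-V/def2-TZVP//B3LYP-D3(BJ)/def2-SVP in the gas phase.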